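In `CS[C:6](=[S:2])[O:1][C@@H:3](CC(C)C)[CH3:9]` the carbon C3 carries O1, an isobutyl group and the methyl carbon C9, and C9 bears H9 among its hydrogens. O1 is joined to C6, which holds the thione sulfur S2 and a methylthio group. S2 and H9 belong to the same molecule, linked by the chain through C6, O1, C3 and C9.

The step as drawn is `CS[C:6](=[S:2])[O:1][C@@H:3](CC(C)C)[CH3:9]>>CS[C:6]([SH:2])=[O:1].CC(C)C[CH:3]=[CH2:9]`. The step drawn here, read from left to right, is a Chugaev elimination. Comparing the two sides, H9-S2 forms; H9-C9 and C3-O1 break. C9-C3 rises to a double bond, O1-C6 rises to a double bond, and C6-S2 drops to a single bond. The right-hand side holds `CSC(=O)S` and the alkene `C=CCC(C)C`.

From these structures alone, the forecaster pictured S2 reaching over to H9 through a cyclic arrangement of six atoms. The forecaster reasoned that the barrier would be governed by the reorganisation of this arrangement, with a secondary carbon at C3 and an unactivated primary hydrogen at C9. The forecaster argued that H9-C9 would have to stretch and weaken before S2 came close enough to bond, so H9-C9 should change ahead of H9-S2. The forecaster judged the step close to thermoneutral, and it expected the transition state to lie midway between reactant and product. The forecaster assumed that the cyclic geometry would force all the bond changes into concert, so the path should pass through one saddle in a single stage with no intermediate.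

What follows is electronic energy at B3LYP-D3(BJ)/def2-SVP in the gas phase wherever nothing else is named, with each barrier counted from the minimum at the reactant end of the path. The bond orders are of Wiberg's kind, in the IAO basis. Three contacts are worth following along the path: H9 to S2, H9 to C9 and C3 to O1. With the eye on H9 and on C3, at 50% of the stretch of the path in which the bonds change the electronic energy at B3LYP-D3(BJ)/def2-SVP in the gas phase is 32.3 kcal/mol above the minimum at the reactant end of the path, with H9-S2 at 1.95 Å (bond order 0.19), H9-C9 at 1.16 Å (0.71), C3-O1 at 2.06 Å (0.38).

Where does the transition state lie? The transition state lies at 63% of the stretch of the path in which the bonds change. Concerning its position by bond progress, the blind forecast that the transition state would be central holds: judged by how far the bond changes have come at the transition state, 49% on average (under 40% early, over 60% late), the transition state is central; the per cent of the stretch says where it lies on the way, which is another measure.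

How high is the barrier at that saddle? The calculation gives a 38.9 kcal/mol barrier in electronic energy above the minimum at the reactant end of the path at ωB97M-V/def2-TZVP//B3LYP-D3(BJ)/def2-SVP in the gas phase. Beside that figure stands a 33.5 kcal/mol barrier in electronic energy above the minimum at the reactant end of the path at B3LYP-D3(BJ)/def2-SVP in the gas phase. The blind forecast of 32.0 kcal/mol for the barrier in electronic energy above the minimum at the reactant end of the path at B3LYP-D3(BJ)/def2-SVP in the gas phase lies 1.5 kcal/mol under the calculated value and counts as a hit.

Beyond the saddle, H9 and C3 deserve a second look: at 74% of the stretch of the path in which the bonds change the electronic energy at B3LYP-D3(BJ)/def2-SVP in the gas phase is 29.9 kcal/mol above the minimum at the reactant end of the path, with H9-S2 at 1.51 Å (bond order 0.66), H9-C9 at 1.54 Å (0.26), C3-O1 at 2.24 Å (0.10). The point at 74% of that stretch is not the path's end: its energy stands 18.8 kcal/mol above the minimum at the product end of the path. The step has a reaction energy of 11.1 kcal/mol in electronic energy between the minima at the two ends of the path at B3LYP-D3(BJ)/def2-SVP in the gas phase. At this level and between these minima, the step is more uphill than the forecaster's guess of close to thermoneutral.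

In what order do the bonds change? Along the path C3-O1 changes before H9-S2, and along the path H9-C9 lags behind C3-O1. The blind forecast that H9-C9 would change before H9-S2 along the path does not hold: along the path H9-C9 and H9-S2 change together. For the profile as a whole, the forecast that the path would run in one stage holds: the path has a single stage.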